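`CO[C:5](=O)[C:7]#[N:8]`

The ring of atoms in which the bonds change has three members, C5, C7 and N8, and it belongs to the saddle point of the step `CO[C:5](=O)[C:7]#[N:8]>>CO[C:5](=O)[N+:8]#[C-:7]`. A class here gathers steps in which the same bonds change; in this step a carbon-nitrogen bond forms and a carbon-carbon bond breaks; its fellow members are steps that start from one molecule, from two public data sets, recomputed here. Of a structure only the changing bonds, and which of them have an atom in common, decide on membership; 10 non-hydrogen atoms is the largest member's size. The reactant is methyl cyanoformate, a molecule of six non-hydrogen atoms with no formal charge on any of them. Its carbonyl carbon C5 bears a doubly bonded oxygen, a methoxy group and the cyano group. The methoxy group is a methyl carbon on an oxygen, and that oxygen is the link to C5. The cyano group is joined to C5 through its carbon C7, which holds a triple bond to the terminal nitrogen N8. C7 and N8 carry no substituent beyond these bonds. Reactant and product are isomers: no atom enters or leaves, and the step has one molecule on each side. The two bonds that change at C5 are C5-C7, which breaks, and C5-N8, which forms. Both have C5 in common, and the neighbour exchanged at that atom is C7 for N8. New in the product, methyl isocyanoformate, is the C5-N8 bond: N8 now bears a formal positive charge between C5 and C7, and C7 is a terminal carbon with a formal negative charge. In this class one molecule passes through the saddle point; level, geometries and harmonic frequencies: B3LYP-D3(BJ)/def2-SVP; an ideal gas, 298.15 K, 1 atm; barriers count from the minimum at the reactant end of the path. From electronic to Gibbs free energy a barrier adds three changes: zero-point energy, thermal enthalpy, and entropy times minus the temperature. This step's barrier goes from 47.9 kcal/mol in electronic energy to 46.9 kcal/mol in free energy: by -1.0 kcal/mol. The class is counted over 250 steps: their median correction is -2.0 kcal/mol, and four in five of them fall between -3.3 kcal/mol and -1.3 kcal/mol; the step told here lies over that range. For a further step of the class: its electronic barrier less 2.0 kcal/mol, margin 1.3 kcal/mol: enough in at least four of five counted steps. For this step the median correction gives 45.9 kcal/mol, the computed barrier 46.9 kcal/mol: a gap of 1.0 kcal/mol, inside the margin; the margin is the longer of that range's two sides from the median, so a step beyond the end nearer the median can still lie inside it.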